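A: Every bond stays in place across the step, and the drawing of the start serves for the end as well.
B: The step, each time, is a turn around the bond from carbon to nitrogen in an N-aryl amide.
A: The first is `n1cc(cc(NS(=O)(=O)c2c(cc(cc2)F)F)c1OC)-c1cc2c(n[cH:7][c:6](c2OC)[NH:1][C:3]([CH:4]2CCCCC2)=[O:5])cc1`, compound P. Its amide nitrogen N1 carries H1, the carbonyl carbon C3 and the ring carbon C6. That ring is six-membered, holds a ring nitrogen and is fused to a benzene ring. A methoxy group sits on the ring carbon beside C6, and C3 bears a cyclohexyl ring through C4. Far from the amide, the benzene ring carries a methoxypyridine ring with a difluorophenyl sulfonamide.
B: The second is `s1[c:9](c(c2CCN(Cc21)C(C)=O)C(=O)OCC)[NH:8][C:13](=[O:11])[CH2:12]C`, compound Q. Its amide nitrogen N8 carries H8, the carbonyl carbon C13 and the ring carbon C9. That ring is five-membered, holds sulfur and is fused to a six-membered ring whose nitrogen bears an acetyl group. An ethyl ester sits on the ring carbon beside C9, and C13 bears an ethyl chain through C12.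
A: Alike at the moving part, then: each amide nitrogen holds one hydrogen, one ring carbon and one carbonyl carbon. Different there: the ring on the nitrogen, the group beside it and the group on the carbonyl carbon.
B: The origin of energies and structures is a neural network potential, OrbMol v2.
A: What happens at the amide of compound P?
B: H1 and C6 of compound P trade places: H1 is on the side of O5 at the outset, C6 at the finish. At the top the dihedral angle O5-C3-N1-H1 of compound P comes to 56°; it is about -10° at the outset and about 170° at the finish. The dihedral angle O5-C3-N1-C6 of compound P is about -175° at the outset, -68° at the top and about 5° at the finish. C3-N1 of compound P reads 1.47 Å at the top, against 1.38 Å at the outset and 1.38 Å at the finish.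
A: What happens to the groups around N1?
B: At the top both groups on N1 of compound P lean toward O5, one on each face of the carbonyl plane. The total of the bond angles around N1 of compound P moves from 359° through about 335° at the top to 359°.
A: Which other bonds should we watch?
B: At the outset C3-O5 of compound P is 1.22 Å, at the top 1.20 Å, at the finish 1.21 Å. C3-C4 of compound P reads 1.50 Å at the top, against 1.52 Å at the outset and 1.52 Å at the finish. C6-N1 of compound P turns as well on the way, and the tilt about C6-N1, counted from flat, of compound P goes from about 65° at the outset to about 35° at the top and to about 60° at the finish.
A: And compound Q?
B: C9 and H8 of compound Q trade places: C9 is on the side of O11 at the outset, H8 at the finish. At the top C13-N8 of compound Q comes to 1.45 Å; it is 1.37 Å at the outset and 1.39 Å at the finish. C13-C12 of compound Q turns as well on the way.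
A: Now the energies: what is the scale?
B: Barriers count from the first minimum, in gas-phase electronic energy.
A: The two profiles give a climb of 11.6 kcal/mol to the saddle point for compound P and a saddle point 17.9 kcal/mol above the start for compound Q.
B: One starting conformer of each molecule was followed.
A: And what was the model behind these figures trained on?
B: The potential was fitted to ωB97M-V/def2-TZVPD.
A: End minus start of compound P comes to 0.4 kcal/mol, and the two count as level. Counted from the start, the final form of compound Q is 8.3 kcal/mol higher.
B: Each molecule has a single computed transition state here, and more may exist.
A: Side by side, how do the two barriers stand?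
B: The barrier of compound Q is 6.3 kcal/mol higher than that of compound P.
A: Compound P holds the fused ring with its methoxy group and the cyclohexyl ring; compound Q holds the sulfur ring with its ester and the ethyl chain.
B: These are different molecules, so a gap in barrier need not come from the axis alone.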